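In `C=C/[C:2](N)=[C:7](/[C:9]#N)[OH:4]>>[H]/[O+:4]=[C-:7]\[C:2](N)(C=C)[C:9]#N`, the bond to be made is C2-C9 and the bond to be broken is C7-C9. The steps of one class all share one pattern of changing bonds between the same elements; in this step a carbon-carbon bond forms, a carbon-carbon bond breaks, a carbon-oxygen single bond becomes a double bond and a carbon-carbon double bond becomes a single bond; the members are steps that start from one molecule, taken from a public data set and computed anew. Of a structure only the changing bonds, and which of them have an atom in common, decide on membership; 10 non-hydrogen atoms is the largest member's size.

What is the reactant? It is an open-chain molecule, at once an enol and an enamine, with no ring and no formal charge. Its central feature is the double bond between C2 and C7.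

Which groups sit on the two carbons of that double bond? C2 carries an amino group and a vinyl group. C7 carries the hydroxyl group, with its oxygen O4, and the cyano group, whose carbon is C9. Each of the two carbons has three neighbours.

What is new at C2 in the product? C2-C9 is the new bond, and C2 now bears four groups: the amino group, the vinyl group, the cyano group and C7.

What is new at C7 and O4? C7-C9 is lost, and C7 has two neighbours, C2 and O4. C7-O4 rises to a double bond and C7-C2 drops to a single bond. C7 bears a formal negative charge; O4 bears a formal positive charge and a hydrogen.

Which atoms make up the ring at the saddle point? C2, C7 and C9 form a three-membered ring there, and O4 lies outside it.

Both barriers count from the minimum at the reactant end of the path, at B3LYP-D3(BJ)/def2-SVP, with geometries and harmonic frequencies of that level, as an ideal gas at 298.15 K and 1 atm; in this class one molecule passes through the saddle point. To reach a free energy of activation the electronic barrier is corrected for zero-point energy, for thermal enthalpy and, through minus the temperature times its change, for entropy. The electronic barrier of this step, 73.9 kcal/mol, becomes 72.3 kcal/mol in free energy: the correction amounts to -1.6 kcal/mol. The class is counted over 65 steps: their median correction is -1.3 kcal/mol, and four in five of them fall between -2.2 kcal/mol and -0.6 kcal/mol; the step told here lies inside that range. An estimate for a further step of the class: its electronic barrier with 1.3 kcal/mol taken off, give or take 0.9 kcal/mol; at least four counted steps in five bear that out. On this step the rule predicts 72.6 kcal/mol, the calculation finds 72.3 kcal/mol, 0.3 kcal/mol away, inside the margin.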